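Begin with what the drawing itself can show: `[OH:6]C[C@H](O)CO/C=C/CC.N(C)(C)c1cc[n+:2](cc1)[C:3](C)=O.O=C(C)[O-:4]>>C[C:3](=O)[O:6]C[C@@H](CO/C=C/CC)O.CC([OH:4])=O.c1[n:2]ccc(N(C)C)c1`. What sits on the reacting atoms? C3 is the carbonyl carbon of the acetyl group, with a methyl group beside it, and it is bonded to N2, the positively charged ring nitrogen of the acetyl dimethylaminopyridinium. Across the ring from N2 stands the dimethylamino group. O6 is the oxygen of the terminal hydroxyl group of the substrate, bonded to H6 and to a methylene group, and the neighbouring carbon bears a second hydroxyl group. O4 is an oxygen of the acetate, which carries the negative charge.

The change drawn is an acyl transfer from an acyl pyridinium ion to an alcohol, with a carboxylate taking the proton.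

What has to change? O6-C3 and H6-O4 form; C3-N2 and O6-H6 break.

The forecaster was shown the structures, the bonds that change, the method and the questions, and no number. What barrier should such a step cost? The forecaster reasoned that the transition state would stay an ion pair, with no further separation of charge. The forecaster judged the acyl pyridinium to be a very reactive acyl donor, tempered somewhat by the dimethylamino group. The forecaster expected the main cost to lie in bending C3 out of planarity and moving the acetate from its place near the ring.

And where should H6 stand at the transition state? The forecaster reasoned that an alcohol in the gas phase would be less acidic than acetic acid, so the proton should wait for bonding between O6 and C3. O6 should then carry an oxonium-like hydroxyl group of high acidity, and H6 should shift readily towards O4. The forecaster expected H6 to lie nearer O4 than O6, in a shared bridge.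

Can that be checked? The computed structure shows O6-H6 of length 1.16 Å at the transition state, beside O6-H6 at 1.00 Å at the start of the path. The blind forecast of 1.30 Å for O6-H6 at the transition state is 0.14 Å longer than the calculated value. On the acetate side, the calculation gives H6-O4 measuring 1.25 Å at the saddle point, beside H6-O4 measuring 0.98 Å at the product end. The blind guess of 1.13 Å for H6-O4 at the saddle is 0.12 Å shorter than the calculated value.

What of C3 itself? Its bond to O6 shows O6-C3 measuring 1.95 Å in the transition state, beside an O6-C3 distance of 1.37 Å at the product end of the path. Its bond to N2 shows C3-N2 at 1.52 Å at the saddle point, beside C3-N2 at 1.46 Å at the start of the path.

Distances alone say little about bonding. GFN2-xTB supplied the bond orders, of Wiberg's kind. For the two bonds that form, the computation returns an O6-C3 bond order of 0.32 at the saddle and an H6-O4 bond order of 0.38. For the two that break, the same structure has a C3-N2 bond order of 0.83 and an O6-H6 bond order of 0.45.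

What is the barrier? The source of both energies and geometries is OrbMol v2 (a neural network potential). The potential was trained to match ωB97M-V/def2-TZVPD. A small network taught on like steps at the potential's target DFT level adjusted the electronic energies and left the geometries unchanged. Counting starts at the minimum at the start of the path, in gas-phase electronic energy; at the start of the path the molecules lie together as a single complex. The climb comes out as an activation barrier of 5.2 kcal/mol. The blind guess of 12.0 kcal/mol for the barrier lies 6.8 kcal/mol over the calculated value. The barrier starts from one arrangement and conformer of the partners, and a lower one may exist.

And what does the whole step yield? The computation finds a -15.2 kcal/mol reaction energy, from one end of the path to the other, with the products together as one complex. The electronic energies include no zero-point energy, and a hydrogen moves in this step. At the end of this path the pyridine has left the carbon; a shallow tetrahedral adduct on the way is not ruled out at the reference level.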